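The forecaster's first thought starts from the reaction as drawn: `[CH2:5]=[CH:8][CH2:2][O:6][CH:1]=[S:3]>>[CH2:5]([CH:8]=[CH2:2])[S:3][CH:1]=[O:6]`. The step drawn here, read from left to right, is a concerted [3,3] rearrangement of an O-allylic thiono compound to the S-allylic thiolo compound.

I read the drawing atom by atom. C1 carries S3 by a double bond and O6 by a single bond. O6 holds the allyl chain at C2. C2 is joined to C8, and C8 is double-bonded to C5. On the right, S3 holds that chain at C5, and C8 is double-bonded to C2. So S3-C5 forms and O6-C2 breaks. C1-O6 rises to a double bond and S3-C1 drops to a single bond. C2-C8 rises to a double bond and C8-C5 drops to a single bond. I count the loop: S3, C1, O6, C2, C8, C5. The reacting atoms form a ring of six atoms. I commit to that reading.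

Now I follow the forecaster. The forecaster reasoned that the step would trade a weak carbon-sulfur double bond for a strong carbon-oxygen double bond. The forecaster judged the net result to be clearly downhill. A noticeably exothermic concerted step should have a transition state that resembles the reactant. So the forecaster expected an early transition state. The breaking carbon-oxygen bond should be only moderately stretched. The forming carbon-sulfur bond should still be long. The forecaster pictured sulfur as a large and soft terminus. That terminus should be an excellent acceptor for the allyl carbon. The forecaster concluded that the barrier would sit well below that of an oxygen-only rearrangement.

Now I turn to the calculation, and I start with the energies. The level is ωB97M-V/def2-TZVP//B3LYP-D3(BJ)/def2-SVP in the gas phase and the energies are given in electronic energy, unless something else is named; a barrier is counted from the reactant at its lowest located minimum. For the whole step I write down a -11.5 kcal/mol reaction energy in electronic energy between the separate, relaxed molecules of the two sides at ωB97M-V/def2-TZVP//B3LYP-D3(BJ)/def2-SVP in the gas phase. Next comes the climb. The calculation gives a barrier in electronic energy above the reactant at its lowest located minimum at ωB97M-V/def2-TZVP//B3LYP-D3(BJ)/def2-SVP in the gas phase that comes to 35.4 kcal/mol. The blind forecast of 25.0 kcal/mol for the barrier in electronic energy above the reactant at its lowest located minimum at ωB97M-V/def2-TZVP//B3LYP-D3(BJ)/def2-SVP in the gas phase was 10.4 kcal/mol too low.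

Now the geometry, one bond at a time. I begin with the breaking bond, O6-C2 at 1.45 Å at the reactant end of the path. The optimised saddle point has O6-C2 at 1.91 Å at the transition state. The forecast of 2.05 Å for O6-C2 was 0.14 Å too long, which counts as a hit.

The forming bond is my next question. Its end point is S3-C5 at 1.85 Å at the product end of the path. The saddle point has S3-C5 at 2.62 Å at the transition state. The forecast of 2.55 Å for S3-C5 was 0.07 Å too short, which counts as a hit.

Lengths are settled. I still need a measure of progress along the path. Charges are IAO charges and bond orders are Wiberg bond orders in the IAO basis, at B3LYP-D3(BJ)/def2-SVP. The forming bond shows a bond order of 0.28 for S3-C5 at the transition state, and the breaking bond shows a bond order of 0.42 for O6-C2. Around C1 I read a bond order of 1.46 for C1-O6 and a bond order of 1.48 for S3-C1. Along the allyl chain I read a bond order of 1.35 for C2-C8 and a bond order of 1.59 for C8-C5.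

Charges come next, each beside its reactant value. On the oxygen I read -0.28 e on O6 at the reactant end of the path and -0.38 e on O6 at the transition state. On the chain end I read -0.26 e on C5 at the reactant end of the path and -0.19 e on C5 at the transition state.

Now the course of the path. The path runs in one stage. Along the path O6-C2 changes before S3-C5.

What share of its change has each bond made? S3-C5 has made 28% of its change in bond order at the transition state. O6-C2 has made 52% of its change in bond order. The two forming and breaking bonds have made 40% of their change in bond order on average.

One question remains: where on the path does the saddle point stand? The blind forecast that the transition state would be early does not hold: the transition state is central.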